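What stays the same in both reactions is the exchange of hydrogens between a ring and one water molecule, drawn here for the acetyl member: `CC(=O)c1ccc[c:9](=[O:7])[nH:4]1.[OH2:3]>>CC(=O)c1ccc[c:9]([OH:7])[n:4]1.[OH2:3]`. O3 of the water takes H4 from N4, and O7 on C9 takes H3 from the water. H4-O3 and O7-H3 form; H4-N4 and O3-H3 break. What differs is one group: the acetyl group in the drawing, and a trifluoromethyl group in the other reaction, which starts from `[O:7]=[c:9]1cccc(C(F)(F)F)[nH:4]1`. The group stands on the ring carbon bonded to N4. That carbon has no bond made or broken in the drawing; its neighbour N4 does.

What has to be known? Does the barrier differ between the two members, and by how much? How far has each of the four bonds come at each transition state, and how evenly?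

Any energy needs its terms: here the level is ωB97M-V/def2-TZVP//B3LYP-D3(BJ)/ma-def2-SVP (with p functions on hydrogen) in a conductor-like polarizable continuum model of water, energies are told in electronic energy and a barrier is measured from the separated molecules, save where something else is named; the geometries were optimised in that medium too. In the calculation, from the trifluoromethyl member to the acetyl member the barrier in electronic energy above the separated molecules at ωB97M-V/def2-TZVP//B3LYP-D3(BJ)/ma-def2-SVP (with p functions on hydrogen) in a conductor-like polarizable continuum model of water goes up by 3.6 kcal/mol, from 8.4 kcal/mol to 12.0 kcal/mol.

The barrier alone leaves the bonds unexamined. The bond orders are of Wiberg's kind, in the IAO basis, at B3LYP-D3(BJ)/ma-def2-SVP (with p functions on hydrogen). The group stands next to N4. The bond to ask about now is H4-N4. In the computed structures, the share of its change in bond order that H4-N4 has made at the transition state of the acetyl member, 49%, is smaller than that at the transition state of the trifluoromethyl member, 57%. What of H4-O3, the new bond to the same hydrogen? The share of its change in bond order that H4-O3 has made at the transition state of the acetyl member, 50%, is smaller than that at the transition state of the trifluoromethyl member, 57%. How do these two stand against the bonds at H3 in the trifluoromethyl member? H4-O3 is further along than O7-H3 at the transition state of the trifluoromethyl member, and at the transition state of the trifluoromethyl member, H4-N4 is further along than O3-H3.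

Now H3 itself, and its new bond O7-H3. The share of its change in bond order that O7-H3 has made at the transition state of the acetyl member, 53%, is larger than that at the transition state of the trifluoromethyl member, 38%. And within the acetyl member, how do the two new bonds stand? At the transition state of the acetyl member, O7-H3 and H4-O3 are about equally far along. The bond that breaks in the water is still open. The share of its change in bond order that O3-H3 has made at the transition state of the trifluoromethyl member, 38%, is smaller than that at the transition state of the acetyl member, 51%. Within the trifluoromethyl member, how do the two bonds at H3 stand? At the transition state of the trifluoromethyl member, O7-H3 and O3-H3 are about equally far along.

How evenly do the four bonds change? The synchronicity at the transition state of the trifluoromethyl member, 0.87, is smaller than that at the transition state of the acetyl member, 0.99. And what of their average? The mean share of their change in bond order that the four forming and breaking bonds have made at the transition state of the trifluoromethyl member, 48%, and that at the transition state of the acetyl member, 51%, are about the same. Where on the path does each saddle point stand? The transition state is central in both members. Where does each step end? In the calculation, the reaction energy in electronic energy between the separate, relaxed molecules of the two sides at ωB97M-V/def2-TZVP//B3LYP-D3(BJ)/ma-def2-SVP (with p functions on hydrogen) in a conductor-like polarizable continuum model of water for the acetyl member, 3.8 kcal/mol, is higher than that for the trifluoromethyl member, -0.4 kcal/mol.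

Does the barrier go along with the share of its change that O3-H3 has made at the transition state?

In this pair the lower barrier in electronic energy above the separated molecules at ωB97M-V/def2-TZVP//B3LYP-D3(BJ)/ma-def2-SVP (with p functions on hydrogen) in a conductor-like polarizable continuum model of water goes with the smaller share of its change in bond order that O3-H3 has made at the transition state.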